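On seeing the structures, the forecaster thought of a cyclic group transfer in which two hydrogen atoms would pass from one hydrocarbon to the other. The reaction as drawn is `C[C:7]#[CH:1].C[CH2:4][CH3:3]>>C[CH:7]=[CH2:1].C[CH:4]=[CH2:3]`. Partner A is `C[CH2:4][CH3:3]`, which bears H3, C3, C4 and H4, and partner B is `[CH:1]#[C:7]C`, which bears C1 and C7. Two neighbouring carbons of the alkane each hand over a hydrogen, and the two carbons of the triple bond each receive one. C3-H3 breaks and C4-H4 breaks, while C7-H3 forms and C1-H4 forms. The reacting atoms form a ring of six atoms at the saddle point.

How high would the barrier be? The forecaster reasoned that the carbon-hydrogen bonds of a saturated hydrocarbon are strong and that nothing nearby activates them. It reasoned that the overall energy gain would be small beside the cost of stretching two such bonds at once. The triple bond was expected to be only partly rehybridised at that point, so the forecaster expected a barrier of the kind that thermal hydrogen transfers from alkanes to unsaturated partners would show.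

Where on the path would the saddle point lie? The forecaster argued that a mild energy gain and strong breaking bonds should give a central transition state. The moving hydrogens were expected to sit roughly midway between the carbons that give them and the carbons that take them.

How long would the changing bonds be? The forecaster thought that the secondary carbon-hydrogen bond is somewhat weaker than the primary one, so H4 should be a little further along than H3. It reasoned that the breaking primary bond should therefore come out slightly shorter than the forming bond to the terminal alkyne carbon.

Now the geometry of the optimised saddle point, beginning with the hydrogen that comes from the secondary carbon. The structure has a C4-H4 distance of 1.36 Å at the transition state and a C1-H4 distance of 1.35 Å. For the forming bond of this pair, the forecast of 1.40 Å for C1-H4 came out 0.05 Å too long, which counts as a hit.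

The other hydrogen travels from the methyl end of partner A to the inner carbon of partner B. Here the saddle point shows a C7-H3 distance of 1.46 Å and a C3-H3 distance of 1.29 Å. The forecast of 1.37 Å for C3-H3 came out 0.08 Å too long, which counts as a hit.

How far have the bonds come? A convention is needed for this question: the charges are IAO charges and the bond orders are of Wiberg's kind, in the IAO basis, at B3LYP-D3(BJ)/def2-SVP. By that count, C4-H4 has made 51% of its change in bond order at the transition state, and C1-H4 has made 49% of its change in bond order. For the second hydrogen, C3-H3 has made 41% of its change in bond order, and C7-H3 has made 39% of its change in bond order. Over the whole ring, the four forming and breaking bonds have made 45% of their change in bond order on average. As to the place of the saddle point on the path, the blind forecast that the transition state would be central holds: the transition state is central.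

What does it cost to bring the two molecules into this shape? For the energies, the level is ωB97M-V/def2-TZVP//B3LYP-D3(BJ)/def2-SVP in the gas phase and the energies are given in electronic energy, unless something else is named; a barrier is counted from the complex of the two partners. Bending and stretching the alkane takes an electronic distortion energy of partner A of 42.2 kcal/mol at B3LYP-D3(BJ)/def2-SVP in the gas phase. The alkyne needs an electronic distortion energy of partner B of 21.1 kcal/mol at B3LYP-D3(BJ)/def2-SVP in the gas phase. Against these stands an electronic interaction energy of -22.7 kcal/mol between the two distorted partners at the transition state at B3LYP-D3(BJ)/def2-SVP in the gas phase.

What remains is the height of the climb itself. The calculation finds a barrier in electronic energy above the complex of the two partners at ωB97M-V/def2-TZVP//B3LYP-D3(BJ)/def2-SVP in the gas phase that comes to 52.0 kcal/mol. Set against this number, the blind forecast of 58.0 kcal/mol for the barrier in electronic energy above the complex of the two partners at ωB97M-V/def2-TZVP//B3LYP-D3(BJ)/def2-SVP in the gas phase came out 6.0 kcal/mol too high.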